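Two bonds have to be broken in the reaction `COC(=O)[C:7]1=[C:8](C(F)(F)F)[C@@H:2]2[C:5](=O)[O:9][C@H:3]1[CH:11]=[CH:4]2>>O=[C:5]=[O:9].COC(=O)[c:7]1[cH:3][cH:11][cH:4][cH:2][c:8]1C(F)(F)F`: C2-C5 and C3-O9. As drawn, from left to right, this step is a retro-Diels-Alder loss of carbon dioxide from the bicyclic adduct of a 2-pyrone and an alkyne. The reactant, `COC(=O)[C:7]1=[C:8](C(F)(F)F)[C@H:2]2[CH:4]=[CH:11][C@@H:3]1[O:9][C:5]2=O`, is a bicyclic lactone with two bridgehead carbons, C2 and C3, each bearing one hydrogen and joined by three bridges of two atoms. One bridge is the lactone unit: C5, which carries the carbonyl oxygen and is bonded to C2, and O9, which is bonded to C3. The second is the double bond C8-C7, with the trifluoromethyl group on C8, next to C2, and the methyl ester on C7, next to C3. The third is the double bond C4-C11, whose two carbons each bear one hydrogen, with C4 bonded to C2 and C11 bonded to C3. Loss of C2-C5 and C3-O9 takes out the lactone bridge whole, and no bond forms between atoms that were apart in the reactant. The bridge leaves as carbon dioxide, `O=[C:5]=[O:9]`, in which O9-C5 rises to a double bond and C5 bears two doubly bonded oxygens. The six carbons C2, C8, C7, C3, C11 and C4 now make up the benzene ring of `COC(=O)[c:7]1[cH:3][cH:11][cH:4][cH:2][c:8]1C(F)(F)F`, in which C2 and C3 each bear one hydrogen and two ring neighbours. Geometries from B3LYP-D3(BJ)/def2-SVP; on them electronic energies in the gas phase, barriers from the reactant at its lowest located minimum. 15.2 kcal/mol at B3LYP-D3(BJ)/def2-SVP, 19.8 kcal/mol at ωB97M-V/def2-TZVP: this step's barrier moves by +4.6 kcal/mol between the two. The class's own record, 357 steps computed alike: a median move of +4.8 kcal/mol, eight of ten from +4.3 kcal/mol to +5.3 kcal/mol: this step lies inside that span. For a next step of this class computed alike: add the class's median to the barrier at B3LYP-D3(BJ)/def2-SVP and allow for 0.5 kcal/mol: in eight of ten or more of these steps the sum lay that near the barrier at ωB97M-V/def2-TZVP. This step's own barriers, 15.2 kcal/mol at B3LYP-D3(BJ)/def2-SVP and 19.8 kcal/mol at ωB97M-V/def2-TZVP, differ by 4.6 kcal/mol; with the median added the sum reads 20.0 kcal/mol and misses by 0.2 kcal/mol: within the allowance. This step belongs to the 357 steps counted.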